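`[Cl:1][C:8][Cl:6].CC(C)CC(C)(C)[C:4]#[CH:5]`

Let us start with what the drawing gives us. C8 carries two chlorine atoms, Cl1 and Cl6, and nothing else. On the alkyne, C5 bears a hydrogen. C4 bears a quaternary carbon, and that carbon holds two methyl groups and a branched alkyl chain.

Here is the step on the board: `[Cl:1][C:8][Cl:6].CC(C)CC(C)(C)[C:4]#[CH:5]>>CC(C)CC(C)(C)[C:4]1=[CH:5][C@@:8]1([Cl:1])[Cl:6]`.

As drawn, from left to right, this step is an addition of a singlet carbene to an alkyne (a cyclopropene forms).

Two bonds form, C8-C5 and C8-C4. Between C4 and C5 the drawing has a triple bond on the left and a double bond on the right. The molecule on the right holds a three-membered ring.

What would we look for from these structures alone? The forecaster reasoned that an electrophilic carbene would bond to C5 first and leave the positive character on the substituted C4. The forecaster argued that the quaternary carbon beside C4 would shield that atom, so the carbene should come in from the hydrogen side. Both lines would put C8-C5 ahead of C8-C4 along the path. The forecaster concluded that so energy-releasing a step should reach an early transition state. It expected a single smooth stage through one transition state. The forecaster thought the alkyne would be a reluctant partner, and it guessed a definite figure for the barrier above the complex.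

Now we walk the path, and two conventions come with the walk. By bond order is meant the Wiberg bond order in the IAO basis, by charge the IAO charge. Barriers are counted from the complex of the two partners; unless something else is named they are given in electronic energy, in the gas phase, at B3LYP-D3(BJ)/def2-SVP.

Take C8 and the two alkyne carbons, C5 and C4: at 24% of the stretch of the path in which the bonds change the electronic energy at B3LYP-D3(BJ)/def2-SVP in the gas phase is 2.2 kcal/mol above the complex of the two partners, with C8-C5 at 2.65 Å (bond order 0.18), C8-C4 at 2.36 Å (0.16).

Where does the transition state lie? The transition state lies at 35% of the stretch of the path in which the bonds change. The blind forecast that the transition state would be early holds: judged by how far the bond changes have come at the transition state, 23% on average (under 40% early, over 60% late), the transition state is early; the per cent of the stretch says where it lies on the way, which is another measure.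

How high does it stand? The climb comes out as a barrier of 5.6 kcal/mol in electronic energy above the complex of the two partners at ωB97M-V/def2-TZVP//B3LYP-D3(BJ)/def2-SVP in the gas phase. On this path we have a barrier of 2.6 kcal/mol in electronic energy above the complex of the two partners at B3LYP-D3(BJ)/def2-SVP in the gas phase. The blind forecast of 9.0 kcal/mol for the barrier in electronic energy above the complex of the two partners at B3LYP-D3(BJ)/def2-SVP in the gas phase was 6.4 kcal/mol too high.

How do C8-C5 and C8-C4 stand at the transition state? C8-C4 and C8-C5 are about equally far along at the transition state.

And where along the stretch does each bond reach its midpoint? C8-C5 reaches half of its change at 55% of the stretch of the path in which the bonds change, and C8-C4 reaches half of its change at 50% of that stretch. As for the sequence, the blind forecast that C8-C5 would change before C8-C4 along the path stays open: the calculation does not settle it. Turning to the profile of the bond changes, the forecast that the path would run in one stage holds: along the path the bonds change in one stage.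

We stay with C8, C5 and C4 at the next stop: at 50% of the stretch of the path in which the bonds change the electronic energy at B3LYP-D3(BJ)/def2-SVP in the gas phase is 0.2 kcal/mol above the complex of the two partners, with C8-C5 at 2.39 Å (bond order 0.47), C8-C4 at 1.91 Å (0.52).

The point at 50% of that stretch is not the path's end: its energy stands 69.7 kcal/mol above the minimum at the product end of the path. The calculation gives a reaction energy of -69.5 kcal/mol in electronic energy between the minima at the two ends of the path at B3LYP-D3(BJ)/def2-SVP in the gas phase.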